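Start at the reactant end of the path, where no bond has yet changed, and trust only what the drawing shows. The step as drawn runs `[N-:3]=[N+:2]=[O:6].COC(=O)CC[C:4]#[CH:9]>>COC(=O)CC[c:4]1[o:6][n:2][n:3][cH:9]1`. The step drawn here, read from left to right, is a 1,3-dipolar cycloaddition of nitrous oxide to an alkyne. On the left stand two separate molecules. In nitrous oxide three atoms make a chain: O6 is joined to N2 and N2 to N3, with a positive formal charge on N2 and a negative one on N3. In the other molecule, C4 and C9 are the two carbons of the triple bond; C9 carries a hydrogen, and C4 carries a chain that ends in an ester group. On the right, O6, N2, N3, C9 and C4 make up a ring of five atoms, and the chain hangs on C4 as it did. The labels alone say which new bonds the ring needs: O6-C4 forms and N3-C9 forms. The drawing shows no atom lost.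

What the drawing leaves open stays open until it is checked. Where on the path does the transition state lie? How high is it? How far have the two new bonds come there? What does the whole step come to in energy?

Every number needs its terms: the setting, unless another is named: electronic energy, B3LYP-D3(BJ)/def2-SVP, the gas phase, with a barrier measured from the complex of the two partners. The bonds need a yardstick as well: bond orders are Wiberg bond orders in the IAO basis.

Take O6 and C4, and N3 and C9: how far apart do they stand, and how high is the energy there? 26% of the way along the stretch of the path in which the bonds change, the electronic energy at B3LYP-D3(BJ)/def2-SVP in the gas phase lies 27.8 kcal/mol above the complex of the two partners; O6-C4 measures 2.22 Å (bond order 0.20), N3-C9 measures 2.10 Å (0.29).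

And the transition state itself: where does it lie? The transition state is reached at 32% of the stretch of the path in which the bonds change. How high is it, for anyone who demands a figure? For this saddle point the calculation finds a barrier that comes to 28.4 kcal/mol in electronic energy above the complex of the two partners at B3LYP-D3(BJ)/def2-SVP in the gas phase. A second opinion stands beside it: a barrier that comes to 32.3 kcal/mol in electronic energy above the complex of the two partners at ωB97M-V/def2-TZVP//B3LYP-D3(BJ)/def2-SVP in the gas phase.

How far have the two forming bonds come at that saddle point? Early or late is judged here by the bond orders: on average the two forming bonds have come 27% of their way at the transition state (early under 40%, late over 60%), which makes it early; the place on the way, in per cent of the stretch, is a second measure. Along the path the bonds change in one stage.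

Now O6-C4 and N3-C9 again: how long are they on the product side of the saddle point? 98% of the way along the stretch of the path in which the bonds change, the electronic energy at B3LYP-D3(BJ)/def2-SVP in the gas phase lies 31.5 kcal/mol below the complex of the two partners; O6-C4 measures 1.43 Å (bond order 1.08), N3-C9 measures 1.40 Å (1.21). From the point at 98% of that stretch the energy has 9.3 kcal/mol yet to fall to the minimum at the product end of the path. The step as a whole carries a reaction energy of -40.8 kcal/mol in electronic energy between the minima at the two ends of the path at B3LYP-D3(BJ)/def2-SVP in the gas phase.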